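`CC(C)Cc1cc[c:3](-[c:4]2[n:5][o:8][c:1](=O)[o:7]2)o1`

A: The furan bears two groups: a branched alkyl chain and a ring built from C4, N5, O8, C1 and O7. C3 is the furan carbon that holds this ring, through C4. The furan oxygen is bonded to C3 and to the carbon with the chain, so both groups stand next to it. C4 is bonded to N5 and O7, N5 is bonded to O8, and C1, with its carbonyl oxygen, stands between O7 and O8.

B: And the step itself?

A: Drawn out, it is `CC(C)Cc1cc[c:3](-[c:4]2[n:5][o:8][c:1](=O)[o:7]2)o1>>CC(C)Cc1cc[c:3]([N:5]=[C:4]=[O:7])o1.O=[C:1]=[O:8]`.

A: The step drawn here, read from left to right, is a loss of carbon dioxide from a dioxazolone to an isocyanate (the Lossen type).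

B: Which bonds change on that drawing?

A: C3-N5 forms, while C3-C4, N5-O8 and C1-O7 break. So C3 moves from C4 over to N5, and C1 leaves the ring with O8 and its carbonyl oxygen. C4 remains between N5 and O7, now the centre of the isocyanate.

B: Before we follow the path, what do the numbers count from?

A: Unless something else is named, barriers are counted from the minimum at the reactant end of the path and given in electronic energy, in the gas phase, at B3LYP-D3(BJ)/def2-SVP. Also, the bond orders are of Wiberg's kind, in the IAO basis.

B: Then take the ring. How do N5-O8 and C1-O7 stand on the way up?

A: At 26% of the stretch of the path in which the bonds change, the electronic energy at B3LYP-D3(BJ)/def2-SVP in the gas phase is 38.1 kcal/mol above the minimum at the reactant end of the path, with C3-N5 at 2.12 Å (bond order 0.17), C3-C4 at 1.48 Å (0.92), N5-O8 at 1.88 Å (0.46), C1-O7 at 1.89 Å (0.38).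

B: Where does the transition state lie on that stretch?

A: The transition state lies at 31% of the stretch of the path in which the bonds change.

B: And how high does it stand?

A: The calculation gives a barrier of 38.9 kcal/mol in electronic energy above the minimum at the reactant end of the path at B3LYP-D3(BJ)/def2-SVP in the gas phase. Right beside it stands a barrier of 42.5 kcal/mol in electronic energy above the minimum at the reactant end of the path at ωB97M-V/def2-TZVP//B3LYP-D3(BJ)/def2-SVP in the gas phase.

B: How far have the four bonds come at that saddle point?

A: At the transition state the four forming and breaking bonds stand, on average, at 43% of their change in bond order; under 40% counts as early and over 60% as late, so it is central; the per cent of the stretch measures something else, the place on the way.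

B: Do the ring bonds and the bonds at C3 change together or one after the other?

A: Along the path N5-O8 changes before C3-N5, and along the path C3-C4 lags behind C1-O7. For the two ring bonds, along the path C1-O7 and N5-O8 change together. Along the path the bonds change in one stage.

B: Then C3 is the atom to watch. What do C3-N5 and C3-C4 show further on the path?

A: At 99% of the stretch of the path in which the bonds change, the electronic energy at B3LYP-D3(BJ)/def2-SVP in the gas phase is 19.4 kcal/mol below the minimum at the reactant end of the path, with C3-N5 at 1.42 Å (bond order 0.96), C3-C4 at 2.02 Å (0.09), N5-O8 at 2.73 Å (0.00), C1-O7 at 2.57 Å (0.01). From the point at 99% of that stretch the energy has 27.7 kcal/mol yet to fall to the minimum at the product end of the path. The calculation arrives at a reaction energy of -47.1 kcal/mol in electronic energy between the minima at the two ends of the path at B3LYP-D3(BJ)/def2-SVP in the gas phase.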